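The opening thought on seeing `[N-]=[N+:9]=[N-:2].C=C[C:3]([CH:7]=[CH2:1])=[O:4]>>C=C/[C:3](=[CH:7]\[CH2:1][N:2]=[N+:9]=[N-])[O-:4]` is simple: an anion of three nitrogens is meeting a ketone with two vinyl groups. The step drawn here, read from left to right, is a conjugate addition to an unsaturated carbonyl compound. Partner A is `[N-]=[N+:9]=[N-:2]`, which bears N2 and N9, and partner B is `C=C[C:3](=[O:4])[CH:7]=[CH2:1]`, which bears C1, C3, O4 and C7.

The ketone carbon C3 carries O4 and both vinyl groups. C1 is the end carbon of the vinyl group that reacts, and C7 joins it to C3. N2 is an end nitrogen of the anion, bonded to the central N9. One bond is drawn as forming, N2-C1. On the way to the product, C1-C7 drops to a single bond, C7-C3 rises to a double bond and C3-O4 drops to a single bond. The negative charge of the drawn product stands on O4, and the other vinyl group on C3 is drawn unchanged.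

The forecaster pictured N2 giving its lone pair to C1, with the electrons of the old double bond moving on toward the carbonyl. The forecaster reasoned that the climb would come from two costs: the anion would have to shed part of its surroundings, and C1 would have to begin to pyramidalize. The forming bond should stand clearly longer at the transition state than the finished single bond. The forecaster thought C1 would need to pyramidalize a good deal before the charge could settle on O4. The transition state should therefore sit at the middle of the path.

Now to the calculation. The path has a single stage, and the saddle point on it has a single imaginary frequency of 333i cm-1. Unless something else is named, an energy here is an electronic energy at ωB97M-V/def2-TZVP on geometries from B3LYP-D3(BJ)/ma-def2-SVP (with p functions on hydrogen) in a conductor-like polarizable continuum model of dimethyl sulfoxide and a barrier is counted from the complex of the two partners; the geometries were optimised in that medium too.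

Start with the orbitals of the two partners on their own. Partner A brings the HOMO of partner A at -5.6 eV at B3LYP-D3(BJ)/ma-def2-SVP (with p functions on hydrogen), and partner B brings the LUMO of partner B at -2.6 eV at B3LYP-D3(BJ)/ma-def2-SVP (with p functions on hydrogen). The gap from the HOMO of partner B to the LUMO of partner A at B3LYP-D3(BJ)/ma-def2-SVP (with p functions on hydrogen), 8.8 eV, is larger than the gap from the HOMO of partner A to the LUMO of partner B at B3LYP-D3(BJ)/ma-def2-SVP (with p functions on hydrogen), 3.0 eV.

How high is the climb? Two figures describe it. The first is a 7.5 kcal/mol barrier at B3LYP-D3(BJ)/ma-def2-SVP (with p functions on hydrogen) in a conductor-like polarizable continuum model of dimethyl sulfoxide, in electronic energy, above the separated molecules. Splitting that figure between the partners, the 1.5 kcal/mol of electronic energy to distort partner A, the 14.6 kcal/mol of electronic energy to distort partner B and the electronic interaction energy of -8.6 kcal/mol between them add up to the barrier of 7.5 kcal/mol in electronic energy above the separated molecules at B3LYP-D3(BJ)/ma-def2-SVP (with p functions on hydrogen) in a conductor-like polarizable continuum model of dimethyl sulfoxide. The second figure is an 11.9 kcal/mol barrier at ωB97M-V/def2-TZVP//B3LYP-D3(BJ)/ma-def2-SVP (with p functions on hydrogen) in a conductor-like polarizable continuum model of dimethyl sulfoxide, in electronic energy, above the complex of the two partners. The blind forecast of 11.0 kcal/mol for the barrier in electronic energy above the complex of the two partners at ωB97M-V/def2-TZVP//B3LYP-D3(BJ)/ma-def2-SVP (with p functions on hydrogen) in a conductor-like polarizable continuum model of dimethyl sulfoxide turned out 0.9 kcal/mol too low, which counts as a hit. For the whole step, the calculation has a reaction energy of 9.4 kcal/mol at ωB97M-V/def2-TZVP//B3LYP-D3(BJ)/ma-def2-SVP (with p functions on hydrogen) in a conductor-like polarizable continuum model of dimethyl sulfoxide, in electronic energy, between the minima at the two ends of the path.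

Next comes the geometry of the forming bond. The optimised saddle point has N2-C1 measuring 1.80 Å at the transition state. The forecast of 2.10 Å for N2-C1 turned out 0.30 Å too long. The finished bond comes out with N2-C1 measuring 1.56 Å at the product end of the path.

Bond orders are Wiberg bond orders in the IAO basis and charges are IAO charges, at B3LYP-D3(BJ)/ma-def2-SVP (with p functions on hydrogen). How much charge has crossed at the saddle point? Partner A has given up 0.50 e of charge at the transition state, and partner B has taken up 0.50 e of charge at the transition state. On the attacking atom the calculation has N2 with a charge of -0.62 e at the reactant end of the path and N2 with a charge of -0.43 e at the transition state. The carbon under attack shows C1 with a charge of -0.24 e at the reactant end of the path and C1 with a charge of -0.15 e at the transition state.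

Now the bonds at that same point. The saddle point carries an N2-C1 bond order of 0.56, and N2-C1 has covered 67% of the way to its product bond order. The carbon chain and the oxygen end show a C1-C7 bond order of 1.31, a C7-C3 bond order of 1.34 and a C3-O4 bond order of 1.47. Partner A shows an N2-N9 bond order of 1.71. As for where the saddle point lies on the path, the blind forecast that the transition state would be central does not hold: the transition state is late.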